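How high is the barrier of this step, and how much does that number depend on the level of theory?

Let us start with the drawing, which is `Br[C:7]([CH:1]=[CH2:6])=[CH2:3].CC(C)CC[CH:5]=[O:9]>>CC(C)CC[C@H:5]1[CH2:6][CH:1]=[C:7](Br)[CH2:3][O:9]1`. Look at what sits on the reacting atoms and next to them. In the four-carbon partner, a bromine atom sits on C7, the inner carbon that carries both C1 and C3. C3 is a methylene end, joined to C7 by a double bond. C6 is the other methylene end, joined to C1 by a double bond, and C1 holds one hydrogen. Neither methylene end carries a substituent, but the bromine stands right next to C3. In the other partner, C5 is the carbon of an aldehyde group: it bears one hydrogen and a branched alkyl chain, and it is double-bonded to O9.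

Now read across the arrow. C6-C5 forms and C3-O9 forms, and a six-membered ring containing oxygen closes. C1-C7 rises to a double bond. C6-C1 and C7-C3 each drop to a single bond, and C5-O9 drops to a single bond as well.

As drawn, from left to right, this step is a hetero-Diels-Alder reaction of a diene with a heterodienophile.

The saddle point and the minima on both sides were optimised at B3LYP-D3(BJ)/def2-SVP. At the saddle point the reacting atoms form a ring of six atoms, and the transition state is endo. Every other level in this answer is a single point on those geometries. Two questions are open from here. Which way does each of the other levels shift the barrier, and by how much? And how high is the barrier at each of them?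

The setting, unless another is named: electronic energy, B3LYP-D3(BJ)/def2-SVP, the gas phase, with a barrier measured from the separated molecules.

Take the shifts one level at a time. From B3LYP-D3(BJ)/def2-SVP to B3LYP/6-31G(d)//B3LYP-D3(BJ)/def2-SVP the barrier, counted from the separated molecules, rises by 8.4 kcal/mol; both barriers are in electronic energy in the gas phase. Turning to the next single point, from B3LYP-D3(BJ)/def2-SVP to B3LYP-D3(BJ)/def2-TZVP//B3LYP-D3(BJ)/def2-SVP the barrier, counted from the separated molecules, rises by 4.4 kcal/mol; both barriers are in electronic energy in the gas phase. For the last of the three, from B3LYP-D3(BJ)/def2-SVP to PBE0-D3(BJ)/def2-TZVP//B3LYP-D3(BJ)/def2-SVP the barrier, counted from the separated molecules, rises by 1.5 kcal/mol; both barriers are in electronic energy in the gas phase.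

Now the barriers themselves, in the same order of levels. The saddle point stands at a 20.9 kcal/mol barrier in electronic energy above the separated molecules at B3LYP-D3(BJ)/def2-SVP in the gas phase. The first single point carries a 29.3 kcal/mol barrier in electronic energy above the separated molecules at B3LYP/6-31G(d)//B3LYP-D3(BJ)/def2-SVP in the gas phase. The second carries a 25.3 kcal/mol barrier in electronic energy above the separated molecules at B3LYP-D3(BJ)/def2-TZVP//B3LYP-D3(BJ)/def2-SVP in the gas phase. The third carries a 22.4 kcal/mol barrier in electronic energy above the separated molecules at PBE0-D3(BJ)/def2-TZVP//B3LYP-D3(BJ)/def2-SVP in the gas phase.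

What about the two ends of the path, reactants against product? The step has a reaction energy of -27.7 kcal/mol in electronic energy between the separate, relaxed molecules of the two sides at B3LYP-D3(BJ)/def2-SVP in the gas phase. The first single point comes out with a reaction energy of -22.5 kcal/mol in electronic energy between the separate, relaxed molecules of the two sides at B3LYP/6-31G(d)//B3LYP-D3(BJ)/def2-SVP in the gas phase. The second comes out with a reaction energy of -21.1 kcal/mol in electronic energy between the separate, relaxed molecules of the two sides at B3LYP-D3(BJ)/def2-TZVP//B3LYP-D3(BJ)/def2-SVP in the gas phase. The third comes out with a reaction energy of -31.3 kcal/mol in electronic energy between the separate, relaxed molecules of the two sides at PBE0-D3(BJ)/def2-TZVP//B3LYP-D3(BJ)/def2-SVP in the gas phase.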